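I look at the chloro member, `CC[C:3](=[O:8])/[C:7](Cl)=[C:1](/C)[O:6][C:4](C)=O`, and I start at the ester end. C1 carries a methyl group and the oxygen O6. O6 carries an acetyl group, and C4 is the carbonyl carbon of that acetyl. C1 is double-bonded to C7. C7 carries the chlorine and is bonded to C3. C3 is a ketone carbon with an ethyl group and the carbonyl oxygen O8. So an acetyl group sits on O6 at one end of the chain, and a ketone oxygen sits at the other end. I commit to the move: the acetyl group crosses from O6 to O8.

The whole step is `CC[C:3](=[O:8])/[C:7](Cl)=[C:1](/C)[O:6][C:4](C)=O>>CC/[C:3]([O:8][C:4](C)=O)=[C:7](\Cl)[C:1](C)=[O:6]`. O8-C4 forms. O6-C4 breaks. That is one bond formed and one bond broken, and both touch C4. C3-C7 rises to a double bond and C7-C1 drops to a single bond. C1-O6 rises to a double bond and O8-C3 drops to a single bond. So C1 ends as the ketone carbon, with its methyl group, and C3 ends as the alkene carbon that bears the acetylated oxygen, with its ethyl group.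

Now what differs. Only the group on C7 changes, and all six members use these labels. Beside the chloro member I set the ethoxy member, `CCO/[C:7]([C:3](=[O:8])CC)=[C:1](\C)[O:6][C:4](C)=O`, the bromo member, `CC[C:3](=[O:8])/[C:7](Br)=[C:1](/C)[O:6][C:4](C)=O`, the trifluoromethyl member, `CC[C:3](=[O:8])/[C:7](=[C:1](/C)[O:6][C:4](C)=O)C(F)(F)F`, the methyl member, `CC[C:3](=[O:8])/[C:7](C)=[C:1](/C)[O:6][C:4](C)=O`, and the fluoro member, `CC[C:3](=[O:8])/[C:7](F)=[C:1](/C)[O:6][C:4](C)=O`. I sort them by the atom that joins the group to C7. Chloro, bromo and fluoro attach through a halogen. Methyl and trifluoromethyl attach through carbon. Ethoxy attaches through oxygen. In every member the group sits on the middle atom of the chain between C3 and C1, two bonds from each of the oxygens O6 and O8.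

What would that group do to the barrier? The forecaster pictured C4 bound to both oxygens at the transition state. It reasoned that C4 would be partly positive there. It reasoned that the chain from O6 to O8 would carry negative charge on both oxygens and on C7. Groups that pull electron density out of that chain should then lower the barrier. Groups that push density in should raise it, above all through lone pairs. The trifluoromethyl group would pull by induction with no lone pairs to give, so the forecaster expected that it would have the lowest barrier. Bromo and chloro should withdraw by induction and donate only weakly, and the forecaster expected that they would come next, with bromo slightly ahead of chloro. Fluoro should withdraw strongly, but its tight lone pairs should donate into the charge at C7, and that should place it in the middle. Methyl was thought to be a mild donor, and it should stand above fluoro. The ethoxy group should donate strongly at C7, and the forecaster expected that it would have the highest barrier of all.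

I want numbers now, and I fix the terms: energies are given in electronic energy at ωB97M-V/def2-TZVP//B3LYP-D3(BJ)/def2-SVP in the gas phase, unless something else is named, and a barrier is counted from the reactant at its lowest located minimum. By bond order is meant the Wiberg bond order in the IAO basis, by charge the IAO charge, at B3LYP-D3(BJ)/def2-SVP.

Where does the saddle point sit along the path? The transition state is central in all six members. I take the ethoxy member as my close-up. O6-C4 and O8-C4 are about equally far along at the transition state of the ethoxy member. O8-C4 has covered 49% of the way to its product bond order at the transition state of the ethoxy member, and O6-C4 has covered 50% of the way to its product bond order. The optimised structure has an O6-C4 distance of 1.71 Å, and the two bonds change with a synchronicity of 0.99 at the transition state of the ethoxy member.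

I repeat this for the fluoro member. O8-C4 has covered 46% of the way to its product bond order at the transition state of the fluoro member, and O6-C4 has covered 53% of the way to its product bond order. It has an O6-C4 distance of 1.76 Å, with a synchronicity of 0.93 at the transition state of the fluoro member. The chloro member stands at a synchronicity of 0.94 at the transition state of the chloro member. For the other three I note the synchronicity too: a synchronicity of 0.93 at the transition state of the bromo member, a synchronicity of 0.94 at the transition state of the trifluoromethyl member and a synchronicity of 0.98 at the transition state of the methyl member.

Next I compare the two sides of the step. In rising order of the reaction energy in electronic energy between the separate, relaxed molecules of the two sides at ωB97M-V/def2-TZVP//B3LYP-D3(BJ)/def2-SVP in the gas phase: the trifluoromethyl member, 0.1 kcal/mol, and the bromo member, 0.3 kcal/mol, and the chloro member, 0.3 kcal/mol, and the fluoro member, 0.4 kcal/mol, and the ethoxy member, 0.6 kcal/mol, and the methyl member, 0.6 kcal/mol, about the same.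

Then I turn to the atom that carries the varied group. In rising order of the charge on C7 at the reactant end of the path: the bromo member, -0.16 e, and the trifluoromethyl member, -0.16 e, about the same; the chloro member, -0.12 e; the methyl member, -0.09 e; the ethoxy member, 0.09 e; the fluoro member, 0.17 e.

I hold that list up against the barrier. Across the series the barrier in electronic energy above the reactant at its lowest located minimum at ωB97M-V/def2-TZVP//B3LYP-D3(BJ)/def2-SVP in the gas phase goes up as the charge on C7 at the reactant end of the path goes up. A line through the 6 members gives the barrier in electronic energy above the reactant at its lowest located minimum at ωB97M-V/def2-TZVP//B3LYP-D3(BJ)/def2-SVP in the gas phase a slope of 13.4 kcal/mol per e against the charge on C7 at the reactant end of the path, with r squared 0.80 and a scatter of 0.9 kcal/mol.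

The fluoro member gives me a test of the line. A line against the charge on C7 at the reactant end of the path that was fitted without the fluoro member puts the barrier in electronic energy above the reactant at its lowest located minimum at ωB97M-V/def2-TZVP//B3LYP-D3(BJ)/def2-SVP in the gas phase of that member at 17.6 kcal/mol, which came out 0.4 kcal/mol too low.

Now I write out the barriers of all six members: the blind forecast that the barriers would rise in the order the trifluoromethyl member, the bromo member, the chloro member, the fluoro member, the methyl member and the ethoxy member does not hold: in rising order of the barrier in electronic energy above the reactant at its lowest located minimum at ωB97M-V/def2-TZVP//B3LYP-D3(BJ)/def2-SVP in the gas phase: the trifluoromethyl member, 11.7 kcal/mol; the bromo member, 14.4 kcal/mol, and the methyl member, 14.4 kcal/mol, and the chloro member, 14.8 kcal/mol, about the same; the ethoxy member, 16.4 kcal/mol; the fluoro member, 18.0 kcal/mol.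

The series spans a range of 6.3 kcal/mol between the lowest and the highest value of the barrier in electronic energy above the reactant at its lowest located minimum at ωB97M-V/def2-TZVP//B3LYP-D3(BJ)/def2-SVP in the gas phase in the series.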